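`c1ccc([C:4]2([C:1](=[O:3])[N-:7][Cl:6])CCC2)cc1`

Notes to self on one rearrangement step. C4 is a ring carbon with no hydrogen on it: it carries a phenyl group and the carbonyl carbon C1, and its other two bonds stay inside the saturated ring. That saturated ring has four carbons. C1 holds O3 as its carbonyl oxygen and is also bonded to N7. N7 has the formal negative charge and holds the chlorine Cl6.

The step as drawn: `c1ccc([C:4]2([C:1](=[O:3])[N-:7][Cl:6])CCC2)cc1>>c1ccc([C:4]2([N:7]=[C:1]=[O:3])CCC2)cc1.[Cl-:6]`. The step drawn here, read from left to right, is a Hofmann rearrangement of an N-haloamide anion to an isocyanate and a halide ion.

Reading across the arrow, one bond forms and two break: C4-N7 forms, C4-C1 breaks and N7-Cl6 breaks. C4 trades its carbon neighbour C1 for the nitrogen N7. In the same step C1-N7 rises to a double bond, and Cl6 leaves as the free ion.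

What is open? How high is the saddle point between these two ends? From where is that height counted? What does the number do when the same structures go to other levels of theory? And where does the path end in energy?

One convention for these notes: unless the sentence names something else, read every energy as electronic energy at ωB97M-V/def2-TZVP on geometries from B3LYP-D3(BJ)/ma-def2-SVP (with p functions on hydrogen) in a conductor-like polarizable continuum model of water and every barrier as measured from the reactant at its lowest located minimum; the geometries were optimised in that medium too. The step has a 21.1 kcal/mol barrier above the reactant at its lowest located minimum, in electronic energy at ωB97M-V/def2-TZVP//B3LYP-D3(BJ)/ma-def2-SVP (with p functions on hydrogen) in a conductor-like polarizable continuum model of water.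

Now the starting point. One molecule goes in on the left, so there are no two partners to count from. The minimum at the reactant end of the path gives a second starting point. The second count comes to a 21.1 kcal/mol barrier above the minimum at the reactant end of the path, in electronic energy at ωB97M-V/def2-TZVP//B3LYP-D3(BJ)/ma-def2-SVP (with p functions on hydrogen) in a conductor-like polarizable continuum model of water.

Next question: the level of theory. Level after level on the same structures (the saddle point and the minima on both sides, from B3LYP-D3(BJ)/ma-def2-SVP (with p functions on hydrogen)), the barrier in electronic energy above the reactant at its lowest located minimum in a conductor-like polarizable continuum model of water reads 12.6 kcal/mol at B3LYP-D3(BJ)/ma-def2-SVP (with p functions on hydrogen), 14.0 kcal/mol at B3LYP-D3(BJ)/def2-TZVP, 21.0 kcal/mol at M06-2X/def2-TZVP and 21.1 kcal/mol at ωB97M-V/def2-TZVP.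

Last, the far end of the path, with the isocyanate and the halide ion. The step ends at a reaction energy of -46.2 kcal/mol between the minima at the two ends of the path, in electronic energy at B3LYP-D3(BJ)/ma-def2-SVP (with p functions on hydrogen) in a conductor-like polarizable continuum model of water. The path closes with a reaction energy of -38.7 kcal/mol between the minima at the two ends of the path, in electronic energy at ωB97M-V/def2-TZVP//B3LYP-D3(BJ)/ma-def2-SVP (with p functions on hydrogen) in a conductor-like polarizable continuum model of water.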